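`FC(F)(F)[C:2]1=[CH:3][C@@H:1](c2ccc(Br)cc2)[O:7]1>>FC(F)(F)[C:2](/[CH:3]=[CH:1]/c1ccc(Br)cc1)=[O:7]`

`FC(F)(F)[C:2]1=[CH:3][C@@H:1](C2CC2)[O:7]1>>FC(F)(F)[C:2](/[CH:3]=[CH:1]/C1CC1)=[O:7]`

Each of the two reactions drawn here, read from left to right, is a four-electron ring opening of a 2H-oxete.

The 4-bromophenyl member and the cyclopropyl member start from the same core: a four-membered ring of three carbons and one oxygen, with one carbon-carbon double bond inside the ring. Going round the ring, O7 is bonded to C2, C2 is double-bonded to C3, C3 is bonded to C1, and C1 closes the ring onto O7. C2 carries a trifluoromethyl group, C3 carries one hydrogen, and C1 is a saturated carbon with one hydrogen and the group that varies.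

The bond changes are shared as well. O7-C1 breaks, and that opens the ring. O7-C2 rises to a double bond, C2-C3 drops to a single bond, and C3-C1 rises to a double bond.

The one group changed sits directly on a reacting atom: C1, the carbon whose bond to O7 breaks. In the 4-bromophenyl member that group is a benzene ring with bromine para to the point of attachment. In the cyclopropyl member it is a three-membered carbon ring joined through one of its carbons.

Each product is an open-chain trifluoromethyl ketone. C2 is the carbonyl carbon, O7 is the carbonyl oxygen, and the trans double bond between C3 and C1 carries the varied group on C1.

Gaps of 1.0 kcal/mol or less are left uncalled; each structure is the one optimised in the gas phase, with the solvent model added by a single-point calculation; the kind of energy and the level stay the same throughout: electronic energy, at B3LYP-D3(BJ)/def2-SVP; a barrier means, for both members, the height above the reactant at its lowest located minimum.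

In the gas phase the calculation gives 15.0 kcal/mol for the 4-bromophenyl member and 17.5 kcal/mol for the cyclopropyl member; the 4-bromophenyl member's is the lower by 2.5 kcal/mol.

In a conductor-like polarizable continuum model of acetonitrile the barrier is 13.0 kcal/mol for the 4-bromophenyl member and 14.7 kcal/mol for the cyclopropyl member, a gap of 1.7 kcal/mol with the 4-bromophenyl member as the lower.

The change from the gas phase to the conductor-like model of acetonitrile moves the 4-bromophenyl member's barrier by -2.0 kcal/mol and the cyclopropyl member's by -2.8 kcal/mol; with its sign, as the cyclopropyl member's barrier less the 4-bromophenyl member's, the gap reads +2.5 kcal/mol and then +1.7 kcal/mol: a move of 0.8 kcal/mol.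

With 368 pairs of 264 reactions of this class counted, barriers move by 1.8 kcal/mol in the median, gaps by 0.4 kcal/mol, each taken without its sign; in eight of ten pairs the gap moves by 0.9 kcal/mol at most; 296 of the pairs have a gap that is called in the gas phase: in the conductor-like model of acetonitrile the order is kept in 287 of these, turned round in none and too close to call in 9; this pair is one of those counted.

Should a further pair of this class come up, take the gap in the gas phase as the estimate of the gap in the conductor-like model of acetonitrile, usually to within 0.9 kcal/mol; a barrier by itself moves by 1.8 kcal/mol in the median, at least twice as far as a gap (0.4 kcal/mol); the 0.9 kcal/mol comes from the spread of the gaps' moves and says nothing of the error of the continuum model.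

Here the gap moves by 0.8 kcal/mol, which is within the allowance of 0.9 kcal/mol; the 4-bromophenyl member has the lower barrier in the gas phase and in the conductor-like model of acetonitrile alike: the order holds.

How often such an estimate holds was counted on some computed cases of the class; for further cases it may hold less often.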